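The reaction `CN(O)C(=O)[N:4]=[O:5].[OH2:3]>>CN(O)C(=O)[N:4]([OH:5])[OH:3]` brings a water molecule to a nitroso group. In `CN(O)C(=O)[N:4]=[O:5]` the nitroso nitrogen N4 is doubly bonded to O5 and singly bonded to a carbonyl carbon. That carbon in turn carries a nitrogen with a methyl group and a hydroxyl group. The second partner, `[OH2:3]`, supplies the oxygen O3 and the hydrogen H3. In the product `CN(O)C(=O)[N:4]([OH:5])[OH:3]`, N4 bears two hydroxyl groups. Read off the drawings, N4-O3 forms, O5-H3 forms, O3-H3 breaks, and N4-O5 drops to a single bond. The four reacting atoms N4, O5, H3 and O3 make up a ring of four atoms at the transition state.

From the structures alone, the forecaster pictured an addition of water across the double bond through one transition state, so the path would run in one stage. The forecaster reasoned that the hydrogen would have to travel between two oxygens kept close to each other while the new bond to nitrogen was still forming, and it expected this to cost energy. The forecaster thought that the carbonyl group would draw electron density from N4 and make it readier to accept O3. It reasoned that the same carbonyl group should make O5 a weaker base, so that the transfer of H3 would get less help. The forecaster weighed these points and expected a barrier of the size usual for water additions of this four-centre kind without a catalyst. The forecaster judged the attack of O3 on N4 to be the driving motion, and it expected H3 to bind to O5 while still attached to O3. On the sequence, the forecaster concluded that O5-H3 would change before O3-H3. With the new bond to nitrogen strong and the hydrogen in flight, the transition state was expected to be late.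

Two conventions come in ahead of the numbers: barriers are counted from the complex of the two partners; unless something else is named they are given in electronic energy, in the gas phase, at B3LYP-D3(BJ)/def2-SVP, and the bond orders are of Wiberg's kind, in the IAO basis. The thing to look at on the way up is how N4 and O3 stand to each other, and where H3 sits between its two oxygens: at 50% of the stretch of the path in which the bonds change the electronic energy at B3LYP-D3(BJ)/def2-SVP in the gas phase is 38.6 kcal/mol above the complex of the two partners, with N4-O3 at 1.71 Å (bond order 0.51), O5-H3 at 1.67 Å (0.10), O3-H3 at 0.99 Å (0.75). Where does the top of the path lie? In the calculation, the transition state comes at 65% of the stretch of the path in which the bonds change. The climb to it comes out as a barrier of 47.2 kcal/mol in electronic energy above the complex of the two partners at B3LYP-D3(BJ)/def2-SVP in the gas phase. A single-point energy on the same geometry yields a barrier of 46.9 kcal/mol in electronic energy above the complex of the two partners at ωB97M-V/def2-TZVP//B3LYP-D3(BJ)/def2-SVP in the gas phase. As to the height, the blind forecast of 30.0 kcal/mol for the barrier in electronic energy above the complex of the two partners at B3LYP-D3(BJ)/def2-SVP in the gas phase came out 17.2 kcal/mol too low. Beyond the top, attention stays on H3 and its two oxygen neighbours: at 75% of the stretch of the path in which the bonds change the electronic energy at B3LYP-D3(BJ)/def2-SVP in the gas phase is 36.7 kcal/mol above the complex of the two partners, with N4-O3 at 1.61 Å (bond order 0.89), O5-H3 at 1.10 Å (0.61), O3-H3 at 1.39 Å (0.25). The blind forecast that the path would run in one stage holds: the path has a single stage. Regarding the location of the saddle point, the forecast that the transition state would be late does not hold: judged by how far the bond changes have come, the transition state is central. For the two bonds to H3, O5-H3 reaches half of its change at 68% of the stretch of the path in which the bonds change, and O3-H3 reaches half of its change at 67% of that stretch. Concerning their sequence, the blind forecast that O5-H3 would change before O3-H3 along the path stays open: the calculation does not settle it.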